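`Cl[C:5]([CH:9]=[CH2:6])=[CH2:3].COC(=O)[C:2](F)=[CH2:4]>>COC(=O)[C@:2]1(F)[CH2:6][CH:9]=[C:5](Cl)[CH2:3][CH2:4]1`

`Cl[C:5]([CH:9]=[CH2:6])=[CH2:3].COC(=O)[C:2](CO)=[CH2:4]>>COC(=O)[C@@:2]1(CO)[CH2:6][CH:9]=[C:5](Cl)[CH2:3][CH2:4]1`

Each of the two reactions drawn here, read from left to right, is a Diels-Alder reaction.

Both the fluoro member and the hydroxymethyl member start from one and the same diene, a chlorinated four-carbon chain running C3, C5, C9, C6, with chlorine on C5 and a methylene group at each end. The partner in each reaction is an alkene in which C2 is double-bonded to the methylene carbon C4, and C2 carries a methyl ester group and a second group beside it. In both reactions, C6-C2 forms and C3-C4 forms, and these are the two new bonds. No atom leaves and no bond is cut through. Within the diene, C9-C5 rises to a double bond, C6-C9 drops to a single bond and C5-C3 drops to a single bond. In the partner, C2-C4 drops to a single bond.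

The one thing changed is the second group on C2. In the fluoro member it is a fluorine atom bonded straight to C2; in the hydroxymethyl member it is a methylene group bearing a hydroxyl, attached through its carbon. Either way the group sits directly on a reacting atom, one that takes on a new bond.

Each product is a cyclohexene, a six-membered carbon ring that runs C2, C6, C9, C5, C3, C4. Its double bond joins C9 and C5, with chlorine on C5. C2 is now a ring carbon bearing the ester group and the group that varies.

Either member's barrier starts from the separated molecules; a gap is called only where it is larger than 1.0 kcal/mol; one set of geometries, from the gas phase, serves both media; the barriers are given in electronic energy, all of them at B3LYP-D3(BJ)/def2-SVP.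

The fluoro member comes to a barrier of 11.2 kcal/mol in the gas phase, the hydroxymethyl member to one of 9.3 kcal/mol: the hydroxymethyl member has the lower barrier, by 1.9 kcal/mol.

The barriers in a conductor-like polarizable continuum model of toluene are 11.0 kcal/mol for the fluoro member and 9.1 kcal/mol for the hydroxymethyl member: the two lie 1.9 kcal/mol apart, and the hydroxymethyl member has the lower barrier.

Going from the gas phase to the conductor-like model of toluene, the barrier of the fluoro member moves by -0.2 kcal/mol, that of the hydroxymethyl member by -0.2 kcal/mol: taken as the hydroxymethyl member's barrier less the fluoro member's, the gap is -1.9 kcal/mol before the change and after, the same to the tenth.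

Over 3,901 counted pairs, made of 4,137 reactions of this class, a gap moves by 0.2 kcal/mol in the median where a barrier moves by 0.4 kcal/mol (sizes alone), and by 0.5 kcal/mol or less in eight pairs of ten; taken over the 2,266 pairs whose gap is called in the gas phase: the same order in the conductor-like model of toluene in 2,097, the other order in none, too close to call in 169; the class's count takes in this pair too.

If a further pair of this class is in question, the estimate of the gap in the conductor-like model of toluene is the gap in the gas phase, to within 0.5 kcal/mol in eight cases of ten; the barriers themselves move at least twice as far: 0.4 kcal/mol in the median against 0.2 kcal/mol; how true the continuum model is lies outside these numbers.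

The gap of this pair moves by 0.0 kcal/mol, which lies within the 0.5 kcal/mol that covers eight cases of ten; the hydroxymethyl member has the lower barrier in the gas phase and in the conductor-like model of toluene alike: the order holds.

How often such an estimate holds was counted on some computed cases of the class; for further cases it may hold less often.

On the same geometries the more reliable ωB97M-V/def2-TZVP gives gas-phase barriers of 18.7 kcal/mol for the fluoro member and 18.0 kcal/mol for the hydroxymethyl member. By those values the two barriers are too close to rank. In toluene, by the same solvent shifts as above, they become 18.5 kcal/mol for the fluoro member and 17.8 kcal/mol for the hydroxymethyl member, so there the two barriers are too close to rank.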